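Groups on the reacting atoms, read off `C=C[N:8]=[N+:5]=[N-:6].CCOC(=O)[CH:2]=[C:4](C)C>>C=C[N:8]1[N:5]=[N:6][C@@H:2](C(=O)OCC)[C:4]1(C)C`: the vinyl group sits on N8, the ester group and one hydrogen sit on C2, and two methyl groups sit on C4. N6 is the free end of the azide. N8-C4 and N6-C2 are the new bonds, while C4-C2 and N8-N5 each drop to a single bond. The product holds a five-membered ring.

The step drawn here, read from left to right, is a 1,3-dipolar cycloaddition of an azide to an alkene.

The forecaster reasoned that a fully substituted C4 would push the barrier up. It also reasoned that a trisubstituted, conjugated double bond should react less readily than a simple terminal one. The forecaster expected the step to be downhill. It reasoned that the quaternary C4 and the loss of conjugation in both partners would reduce the energy released.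

Now the height of the climb. Unless something else is named, barriers are counted from the separated molecules and given in electronic energy, in the gas phase, at ωB97M-V/def2-TZVP//B3LYP-D3(BJ)/def2-SVP. The calculation finds a 19.3 kcal/mol barrier at ωB97M-V/def2-TZVP//B3LYP-D3(BJ)/def2-SVP in the gas phase, in electronic energy, above the separated molecules. On that same climb, the blind forecast of 26.0 kcal/mol for the barrier in electronic energy above the separated molecules at ωB97M-V/def2-TZVP//B3LYP-D3(BJ)/def2-SVP in the gas phase proved 6.7 kcal/mol too high.

Next, the other kinds of energy, one at a time. Zero-point energy is the energy of vibration that a molecule keeps even in its lowest vibrational state. With that term included, the step shows a 20.2 kcal/mol barrier at ωB97M-V/def2-TZVP//B3LYP-D3(BJ)/def2-SVP in the gas phase, in electronic energy with zero-point energy, above the separated molecules. Enthalpy comes next, with a 19.7 kcal/mol barrier at ωB97M-V/def2-TZVP//B3LYP-D3(BJ)/def2-SVP in the gas phase, in enthalpy, above the separated molecules. Free energy then shows a 32.9 kcal/mol barrier at ωB97M-V/def2-TZVP//B3LYP-D3(BJ)/def2-SVP in the gas phase, in free energy (harmonic, 1 atm), above the separated molecules. The low-mode treatment gives a 33.9 kcal/mol barrier at ωB97M-V/def2-TZVP//B3LYP-D3(BJ)/def2-SVP in the gas phase, in free energy (low modes after Grimme, 1 atm), above the separated molecules. Switching the standard state leaves a 31.0 kcal/mol barrier at ωB97M-V/def2-TZVP//B3LYP-D3(BJ)/def2-SVP in the gas phase, in free energy (harmonic, 1 M), above the separated molecules. The low-mode version of that one is a 32.0 kcal/mol barrier at ωB97M-V/def2-TZVP//B3LYP-D3(BJ)/def2-SVP in the gas phase, in free energy (low modes after Grimme, 1 M), above the separated molecules.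

Now the same geometries under other levels. With the saddle point and the minima on both sides kept as optimised at B3LYP-D3(BJ)/def2-SVP, the barrier in electronic energy above the separated molecules in the gas phase comes to 13.2 kcal/mol at B3LYP-D3(BJ)/def2-SVP, 21.2 kcal/mol at B3LYP/6-31G(d), 13.3 kcal/mol at PBE0-D3(BJ)/def2-SVP and 19.3 kcal/mol at ωB97M-V/def2-TZVP. For the first swap, with B3LYP-D3(BJ)/def2-SVP as the reference, B3LYP/6-31G(d)//B3LYP-D3(BJ)/def2-SVP gives a barrier, counted from the separated molecules, that is 8.0 kcal/mol higher, in electronic energy in the gas phase. For the second swap, with B3LYP-D3(BJ)/def2-SVP as the reference, PBE0-D3(BJ)/def2-SVP//B3LYP-D3(BJ)/def2-SVP moves the barrier, counted from the separated molecules, by no more than 0.1 kcal/mol, in electronic energy in the gas phase: the two values count as about the same.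

Last question: where does the step lead? The two sides show a reaction energy of -26.3 kcal/mol at ωB97M-V/def2-TZVP//B3LYP-D3(BJ)/def2-SVP in the gas phase, in electronic energy, between the separate, relaxed molecules of the two sides. The path's end points show a reaction energy of -20.7 kcal/mol at ωB97M-V/def2-TZVP//B3LYP-D3(BJ)/def2-SVP in the gas phase, in electronic energy, between the minima at the two ends of the path. Those minima also have a reaction energy of -14.1 kcal/mol at B3LYP-D3(BJ)/def2-SVP in the gas phase, in electronic energy, between the minima at the two ends of the path. For the overall energy change, the blind forecast of -21.0 kcal/mol for the reaction energy in electronic energy between the separate, relaxed molecules of the two sides at ωB97M-V/def2-TZVP//B3LYP-D3(BJ)/def2-SVP in the gas phase proved 5.3 kcal/mol too high.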